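In `CC(=O)[N-:9][N+:7](C)=[CH2:3].CCC[CH:4]=[CH2:6]>>CCC[C@H:4]1[N:9](C(C)=O)[N:7](C)[CH2:3][CH2:6]1`, two bonds have to be made, C3-C6 and N9-C4, and none has to be broken outright: C3-N7 drops to a single bond, and C6-C4 drops to a single bond. The step drawn here, read from left to right, is a 1,3-dipolar cycloaddition of an azomethine imine to an alkene. In the azomethine imine, C3 is a methylene end, doubly bonded to N7. N7 bears the formal positive charge and a methyl group, and it is bonded to N9, which bears the formal negative charge and an acetyl group. In the alkene, C6 is the methylene end, and C4 bears a hydrogen and the propyl group. The new bond C3-C6 joins the two methylene ends, and the new bond N9-C4 joins the acetyl-bearing nitrogen to the propyl-bearing carbon. The product is a neutral molecule with a five-membered ring made up of C3, C6, C4, N9 and N7. C4 is a stereocentre in it, drawn as one configuration, and N9 is bonded to three heavy atoms: N7, C4 and the acetyl carbon. All barriers rest on electronic energies from B3LYP-D3(BJ)/def2-SVP; barriers are heights above the separated molecules; the structures are the gas-phase ones throughout, and a solvent model is laid on them in single-point calculations. This step's barrier stands at 7.9 kcal/mol in a conductor-like polarizable continuum model of acetonitrile and at 7.5 kcal/mol in the SMD (solvation model based on density) continuum model of acetonitrile, and the shift is -0.4 kcal/mol. Taking the 247 counted steps of the class together, the median shift of the barrier is -0.7 kcal/mol; eight of ten lie between -1.2 kcal/mol and -0.4 kcal/mol; this step is one of the counted; it lies at the upper edge of that span. When a further step of the class is taken up, the barrier in the conductor-like model of acetonitrile less 0.7 kcal/mol serves as the estimate of the one in the SMD model of acetonitrile; the margin on that is 0.5 kcal/mol, the farthest that the span runs from its median; what the margin covers is the shift's spread among the counted steps, not a model's error; with 0.5 kcal/mol of margin on 0.7 kcal/mol, eight cases of ten share the sign of the shift, while its size runs from -1.2 kcal/mol to -0.4 kcal/mol. Taking this step as the case, 7.9 kcal/mol less 0.7 kcal/mol is 7.2 kcal/mol; the calculation in the SMD model of acetonitrile gives 7.5 kcal/mol, a distance of 0.3 kcal/mol, inside the margin; without the 0.7 kcal/mol of the rule the gap is 0.4 kcal/mol.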